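Start with the drawing, everyone, and read it closely: `C[C:7]#[N+:2][S-:4].C/[CH:6]=[N:1]/c1ccc(Cl)cc1>>C[C:7]1=[N:2][S:4][N:1](c2ccc(Cl)cc2)[C@H:6]1C`. Partner A is `C[C:7]#[N+:2][S-:4]`, which bears N2, S4 and C7, and partner B is `C/[CH:6]=[N:1]/c1ccc(Cl)cc1`, which bears N1 and C6. Now look at what sits on the reacting atoms. In partner A, a methyl group sits on C7, and C7 is joined by a triple bond to N2. N2 carries a formal plus charge, and the S4 attached to it carries a formal minus charge. In partner B, C6 carries a methyl group and a hydrogen, while N1 carries the chlorophenyl ring.

As drawn, from left to right, this step is a 1,3-dipolar cycloaddition of a nitrile sulfide to an imine. This way round is computed here as a rival to the other one; whether partners of these two kinds take it in an experiment is not said here.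

What has to change? Two bonds form, C7-C6 and S4-N1, and you can count the result in the drawing: the product holds a five-membered ring. The triple bond C7-N2 ends up drawn as a double bond, and C6-N1 drops to a single bond. That leaves you with open questions. Do the two new bonds grow in step? Which partner gives electrons? How high is the climb?

Go to the transition state. How long are the new bonds there? The optimised structure has C7-C6 at 2.04 Å and S4-N1 at 2.72 Å at the transition state. The ring of the product then closes with C7-C6 at 1.54 Å at the product end of the path and S4-N1 at 1.77 Å.

To measure progress you need one convention: the charges are IAO charges and the bond orders are of Wiberg's kind, in the IAO basis, at B3LYP-D3(BJ)/def2-SVP. At the saddle point you find C7-C6 with a bond order of 0.40 at the transition state and S4-N1 with a bond order of 0.23. And the two multiple bonds? There the calculation has C7-N2 with a bond order of 2.06 and C6-N1 with a bond order of 1.50.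

Which new bond has come further? C7-C6 is further along than S4-N1 at the transition state: C7-C6 stands at 42% of its change in bond order at the transition state, and S4-N1 stands at 25% of its change in bond order. Along the path C7-C6 changes before S4-N1, and the path runs in one stage. Where does the saddle point lie between the two ends? On average the two forming bonds stand at 34% of their change in bond order at the transition state, and the transition state is early.

Who gives electrons? Partner A has given up 0.09 e of charge at the transition state, and partner B has taken up 0.09 e of charge at the transition state.

Now for the energies: unless something else is named, an energy here is an electronic energy at PBE0-D3(BJ)/def2-TZVP on geometries from B3LYP-D3(BJ)/def2-SVP in the gas phase, and a barrier is counted from the separated molecules. What about the frontier orbitals? Here, the gap from the HOMO of partner A to the LUMO of partner B at B3LYP-D3(BJ)/def2-SVP, 4.5 eV, is smaller than the gap from the HOMO of partner B to the LUMO of partner A at B3LYP-D3(BJ)/def2-SVP, 6.0 eV.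

How high is the climb? The calculation gives a barrier of 12.5 kcal/mol in electronic energy above the separated molecules at PBE0-D3(BJ)/def2-TZVP//B3LYP-D3(BJ)/def2-SVP in the gas phase.

What does it cost to bend each partner into shape? For this step, the electronic distortion energy of partner A at B3LYP-D3(BJ)/def2-SVP in the gas phase, 19.0 kcal/mol, is larger than that of partner B, 9.4 kcal/mol. The two bent partners then meet with an electronic interaction energy of -17.8 kcal/mol between the two distorted partners at the transition state at B3LYP-D3(BJ)/def2-SVP in the gas phase.

And where does the step end? It arrives at a -32.8 kcal/mol reaction energy in electronic energy between the separate, relaxed molecules of the two sides at PBE0-D3(BJ)/def2-TZVP//B3LYP-D3(BJ)/def2-SVP in the gas phase.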